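Exam question: what does the step `CC(C)[C:3](=[CH2:1])[CH2:4][N:6]=[N+:8]=[N-:2]>>CC(C)[C:3]([CH2:1][N:2]=[N+:8]=[N-:6])=[CH2:4]` change, what does its transition state look like, and how high is its barrier?

As drawn, C3 carries the isopropyl group and stands next to both reacting carbons: it is double-bonded to the methylene end C1 and single-bonded to the methylene group C4. C4 holds the azide chain through N6, and that chain runs through N8, which bears the formal positive charge, to the terminal N2, which bears the formal negative charge. The isopropyl group sits on the middle carbon of the allyl unit, and C1 and C4 each bear two hydrogens. Comparing the two sides, N2-C1 forms and N6-C4 breaks. C4-C3 rises to a double bond, and C3-C1 drops to a single bond. In the product the formal negative charge stands on N6, and N2 is joined to C1. As drawn, from left to right, this step is a [3,3]-sigmatropic shift of an allylic azide (Winstein rearrangement). The molecules on the two sides of this step are the same, though atoms have changed places: the step is degenerate.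

Does the path pass through an intermediate? The path has a single stage. How long are the two reacting bonds at the transition state, measured against their lengths at the ends of the path? The reactant has N6-C4 measuring 1.48 Å at the reactant end of the path, and the product has N2-C1 measuring 1.48 Å at the product end of the path. The transition state carries a single imaginary frequency of 344i cm-1. Its optimised structure has N2-C1 at 2.09 Å and N6-C4 at 2.08 Å at the transition state. What share of the motion in that mode belongs to each bond? N2-C1 makes up 49% of the stretching of the two forming and breaking bonds in the imaginary mode, and N6-C4 makes up 51% of the stretching of the two forming and breaking bonds in the imaginary mode.

For the bonds, note that the charges are IAO charges and the bond orders are of Wiberg's kind, in the IAO basis, at B3LYP-D3(BJ)/def2-SVP. How far has each of the two bonds come? The optimised structure has a bond order of 0.38 for N2-C1 at the transition state and a bond order of 0.38 for N6-C4. N2-C1 stands at 40% of its change in bond order, and N6-C4 stands at 60% of its change in bond order. Within the allyl unit, the structure has a bond order of 1.44 for C4-C3 and a bond order of 1.44 for C3-C1. Within the azide chain, it has a bond order of 1.90 for N8-N2 and a bond order of 1.89 for N6-N8. Where does this structure lie between the two ends of the path? The two forming and breaking bonds have made 50% of their change in bond order on average, and the transition state is central.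

How high is the barrier? For the energies, unless something else is named, an energy here is a free energy (low modes after Grimme, 1 atm) at M06-2X/def2-TZVP on geometries from B3LYP-D3(BJ)/def2-SVP in the gas phase and a barrier is counted from the reactant at its lowest located minimum. The calculation gives this step a barrier of 27.5 kcal/mol in free energy (low modes after Grimme, 1 atm) above the reactant at its lowest located minimum at M06-2X/def2-TZVP//B3LYP-D3(BJ)/def2-SVP in the gas phase. What happens to the barrier once a solvent surrounds the molecule? The barrier, counted from the reactant at its lowest located minimum, falls by 2.4 kcal/mol on the way from the gas phase into the SMD (solvation model based on density) continuum model of acetonitrile, at B3LYP-D3(BJ)/def2-SVP, in electronic energy. Where does the step end? It closes with a 0.0 kcal/mol reaction energy in free energy (low modes after Grimme, 1 atm) between the reactant and the product, each at its lowest located minimum at M06-2X/def2-TZVP//B3LYP-D3(BJ)/def2-SVP in the gas phase.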